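At the reactant end of the path, before any bond has started to change, the step stands as drawn: `FC(F)(F)c1ccc([C@@H:4]([CH:3]=[CH2:7])[O:2][C:6](C(Cl)(Cl)Cl)=[NH:1])cc1>>FC(F)(F)c1ccc(/[CH:4]=[CH:3]\[CH2:7][NH:1][C:6](C(Cl)(Cl)Cl)=[O:2])cc1`. As drawn, from left to right, this step is a [3,3]-sigmatropic rearrangement of an allylic imidate to an amide (the Overman type). The reactant `[CH2:7]=[CH:3][C@@H:4]([O:2][C:6](=[NH:1])C(Cl)(Cl)Cl)c1ccc(C(F)(F)F)cc1` is built around C4, a stereocentre that bears one hydrogen, an aryl ring, O2 and C3. C3 carries one hydrogen and is doubly bonded to C7, a terminal methylene carbon. O2 links C4 to C6, and C6 bears a trichloromethyl group and a double bond to N1, which carries one hydrogen. The aryl ring on C4 is a benzene ring with a trifluoromethyl group para to C4. Walking from N1 through C6, O2, C4 and C3 leads to C7, a chain of six atoms whose two end atoms, N1 and C7, share no bond in the reactant. The step joins those ends: N1-C7 forms, between the nitrogen and the methylene carbon. In the same step O2-C4 breaks, and C4 parts from oxygen. Bonds within the chain also change their drawn type. C6-O2 rises to a double bond and N1-C6 drops to a single bond, which turns the imidate carbon into an amide carbonyl carbon. C4-C3 rises to a double bond and C3-C7 drops to a single bond, which moves the alkene along the chain by one atom. The product `[O:2]=[C:6]([NH:1][CH2:7]/[CH:3]=[CH:4]\c1ccc(C(F)(F)F)cc1)C(Cl)(Cl)Cl` holds N1 as an amide nitrogen with one hydrogen, bonded to C6 and to C7. C6 keeps its trichloromethyl group and now carries O2 as a carbonyl oxygen. C7 is a methylene carbon between N1 and C3. C4 is no longer a stereocentre: it is an alkene carbon with one hydrogen and the aryl ring, and the double bond is drawn cis, with the aryl ring and C7 on the same side. Apart from the chain atoms, C3 and C7 bear hydrogen alone. The trifluoromethyl group and the trichloromethyl group stay as they are at both ends of the step. At the saddle point the six reacting atoms form a ring, in the chair shape. How far a bond has come means the share that it has made of its change in Wiberg bond order between the path's two ends; energies are electronic, at B3LYP-D3(BJ)/def2-SVP, in the gas phase, counted from the minimum at the reactant end of the path. This step's barrier is 27.1 kcal/mol and its reaction energy -23.3 kcal/mol. The saddle point in numbers: N1-C7 2.32 Å (bond order 0.23) and O2-C4 2.01 Å (bond order 0.35). 42%: so far, on the mean, the two forming and breaking bonds have come at the saddle point; over 221 steps of the class, computed alike, the median is 44%, and the middle eight tenths run from 41% to 47%: this step lies at the lower edge of that span, within a point of its end. Up to a reaction energy of -20.4 kcal/mol, their median, these steps make up the more downhill half, with saddle points at a median of 43%; the other half at 46%: 3 points apart, the more downhill half the less far along, but step by step the tie is weak (a correlation of +0.46 between reaction energy and progress; under +0.50): in this class the two halves do not part clearly; this step is of the more downhill half. Taken class by class, 167 classes computed alike: the classes' saddle points lie at a median of 26% in the third with the most downhill median reaction energies (-107.9 kcal/mol to -35.0 kcal/mol), 39% in the middle third, 51% in the third at the uphill end (-7.8 kcal/mol to +38.4 kcal/mol); this step's class, at -20.4 kcal/mol, belongs to the middle third; for related steps textbooks know this direction, the more downhill the earlier the saddle point, as the Hammond postulate. Of every 100 steps of this step's class 0 have the bond in N1-C7's place further along at the saddle point, 94 the one in O2-C4's place, and in 6 the two are level or no call can be made; in this step O2-C4 is the further along. A next step of this step's class has 3 points to allow for around the class's median: eight of ten or more of its steps keep within that. On the same geometries the more reliable ωB97M-V/def2-TZVP gives this step a barrier of 34.9 kcal/mol and a reaction energy of -19.1 kcal/mol. At ωB97M-V/def2-TZVP the median reaction energy for this step's class would be about -17 kcal/mol in place of -20.4 kcal/mol.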